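What can be read off the drawing before any number is trusted? The reactant is `CC(CC(C)(C)O)N=O`, with labels `C[CH:5]([N:3]=O)[CH2:7][C:6](C)(C)O`. C5 carries a methyl group, a hydrogen and the nitroso nitrogen N3. C7 is the methylene carbon next to it. C6 bears two methyl groups and a hydroxyl group. The products are `C[C:6](C)(O)[N:3]=O` and `[CH2:7]=[CH:5]C`. Set side by side, the drawings demand this: C6-N3 forms, C6-C7 breaks, C5-N3 breaks, and C5-C7 rises to a double bond. The reacting atoms N3, C5, C7 and C6 make a ring of four atoms at the transition state.

What would one say without a computer? The forecaster reasoned that a closed-shell exchange among four centres has poor orbital overlap, so it expected a costly climb. It thought the weak bond between carbon and the nitroso nitrogen should soften that cost. The forecaster argued that the hydroxyl lone pair on C6 would stabilise radical or cationic character growing there. The forecaster judged that C6 could not accept a fifth partner, so C6-C7 should be substantially broken before N3 could reach it. It expected both C6-C7 and C6-N3 to be long at the saddle point, and it guessed the same stretch for each. On a bond-order scale the forecaster concluded that C6-C7 would be ahead of C6-N3.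

The RGD1 data set gives the saddle point and the energies: electronic energies at B3LYP-D3/TZVP in the gas phase, each side as the set optimised it, each molecule on its own. Ours, on the set's geometries, are the bond orders (Wiberg, IAO basis) and the IAO charges, at B3LYP-D3(BJ)/def2-SVP. The set assigned the saddle point to this reaction with a trained classifier, and it reports no path followed from it at a DFT level.

How long are the three bonds in the four-atom ring? The optimised saddle point has lengths of 2.29 Å for C6-N3 and 2.49 Å for C6-C7 and 1.76 Å for C5-N3 at the transition state. For the new bond to nitrogen, the forecast of 2.30 Å for C6-N3 was 0.01 Å too long, which counts as a hit. The forecast of 2.30 Å for C6-C7 was 0.19 Å too short.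

Lengths of unlike bonds are hard to weigh against each other, and bond orders serve here. The Wiberg analysis shows a C6-N3 bond order of 0.32 and a C6-C7 bond order of 0.29. Concerning these two bonds at C6, the forecast that C6-C7 would be further along than C6-N3 at the transition state holds: C6-C7 is further along than C6-N3 at the transition state; by the shares of their change, 70% for C6-C7 and 33% for C6-N3. What of the other breaking bond? C5-N3 stands at 35% of its change in bond order, and at the transition state, C6-C7 is further along than C5-N3. The bond that becomes the alkene has a C5-C7 bond order of 1.23 at the transition state. Where does the whole picture stand between the two sides? The three forming and breaking bonds have made 46% of their change in bond order on average, and the saddle point is central.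

How high is the climb? The calculation finds a 63.0 kcal/mol barrier above the reactant. On the height, the blind forecast of 80.0 kcal/mol for the barrier was 17.0 kcal/mol too high. How do the two sides compare? The products come with a reaction energy of 23.5 kcal/mol. The way back then faces a 39.6 kcal/mol reverse barrier above the separate products.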